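The bonds to be made and broken carry their atom labels in `CC[c:3]1nc[cH:1][n:8][n:4]1.Fc1cccc([C:5]#[CH:9])c1>>CC[c:3]1nc[cH:1][cH:9][c:5]1-c1cccc(F)c1.[N:8]#[N:4]`. The step drawn here, read from left to right, is a Diels-Alder reaction of a triazine or pyridazine with an alkyne in which dinitrogen leaves in the same kinetic step. From the saddle point the path followed at this level leads down to the aromatic ring and dinitrogen and passes the bicyclic adduct's geometry without stopping at a minimum. Two bonds form, C3-C5 and C1-C9, and two break, C3-N4 and N8-C1. The triazine `CC[c:3]1nc[cH:1][n:8][n:4]1` is a six-membered ring of three nitrogens and three carbons. C3 carries the ethyl group and is bonded to N4 and to the remaining ring nitrogen, which bears no label. N4 is bonded to N8, and N8 to C1, which places the two adjacent nitrogens between C3 and C1. C1 carries a hydrogen and is joined to the unlabelled ring carbon, which also carries a hydrogen and closes the ring at the unlabelled nitrogen. Two ring atoms lie between C3 and C1 on each way round. The alkyne `Fc1cccc([C:5]#[CH:9])c1` is terminal: C9 bears a hydrogen, C5 bears a phenyl ring with a fluorine meta to the point of attachment, and C5-C9 is the triple bond. New in the product `CC[c:3]1nc[cH:1][cH:9][c:5]1-c1cccc(F)c1` is a six-membered ring with one nitrogen, in which the two alkyne carbons stand where N4 and N8 stood. C5 now bears the fluorophenyl group and is bonded to C3, C9 bears its hydrogen and is bonded to C1, and C5-C9 is a ring bond. N4 and N8, freed from C3 and C1, make up the triple-bonded dinitrogen `N#N`. Geometries from B3LYP-D3(BJ)/def2-SVP; on them electronic energies in the gas phase, barriers from the separated molecules. 29.3 kcal/mol at B3LYP/def2-SVP, 18.5 kcal/mol at B3LYP-D3(BJ)/def2-SVP: this step's barrier moves by -10.8 kcal/mol between the two. The moves of 296 steps computed alike in its class have the median -10.0 kcal/mol; eight of ten of those steps lie between -11.9 kcal/mol and -8.5 kcal/mol: this step lies inside that span. For a next step computed alike expect the barrier at B3LYP-D3(BJ)/def2-SVP within 1.9 kcal/mol of its barrier at B3LYP/def2-SVP plus the class's median: in the class itself that held for eight of ten or more of the steps. This step's own barriers, 29.3 kcal/mol at B3LYP/def2-SVP and 18.5 kcal/mol at B3LYP-D3(BJ)/def2-SVP, differ by 10.8 kcal/mol; the median puts the sum at 19.3 kcal/mol, a distance of 0.8 kcal/mol: within the allowance. The 296 steps counted include this step.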